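`C[NH:5][CH2:8]C.CC(C)(O)[CH:7]=[O:9]`

A methyl group, a hydrogen and an ethyl group sit on the nitrogen N5 of the secondary amine, and a hydrogen and a fully substituted carbon sit on the carbonyl carbon C7 of the aldehyde: `C[NH:5][CH2:8]C.CC(C)(O)[CH:7]=[O:9]>>CC(C)(O)[CH:7]([O:9][CH2:8]C)[NH:5]C`. By its class are meant the steps of two public data sets, computed anew, that share its pattern of bonds formed, broken and changed in order between the same elements. The amine `C[NH:5][CH2:8]C` is ethylmethylamine, and its reacting carbon C8 is the methylene carbon of the ethyl group, bonded to N5, to two hydrogens and to a terminal methyl group. The aldehyde `CC(C)(O)[CH:7]=[O:9]` has C7 double-bonded to O9. The carbon next to C7 carries two methyl groups and a hydroxyl group, and these three groups stay as drawn on both sides of the reaction. Both reactants are neutral as drawn, and so is the product. Four atoms carry every change in the bonding: N5 and C8 from the amine, C7 and O9 from the aldehyde. Two bonds form and one breaks. C7-N5 forms, which joins the amine nitrogen to the aldehyde carbon. O9-C8 forms, which joins the aldehyde oxygen to the methylene carbon. C8-N5 breaks, which detaches the ethyl group from nitrogen. C7-O9 drops to a single bond. At the saddle point the reacting atoms form a ring of four atoms. In the product `CC(C)(O)[CH:7]([O:9][CH2:8]C)[NH:5]C`, C7 now bears nitrogen and oxygen side by side, O9 bears the ethyl group, and N5 keeps its methyl group and its hydrogen. Gas phase, electronic energies, barriers from the separated molecules; the geometries come from B3LYP-D3(BJ)/def2-SVP. Between B3LYP/def2-SVP and B3LYP-D3(BJ)/def2-SVP this step's barrier moves by -8.1 kcal/mol: from 60.8 kcal/mol to 52.7 kcal/mol. Over 121 steps of the class, computed alike, that change has a median of -5.4 kcal/mol; its middle eight tenths run from -7.3 kcal/mol to -4.1 kcal/mol: this step lies under the lower end of that span. Add the class's median to a barrier at B3LYP/def2-SVP: in eight of ten or more of these steps the sum lay within 1.9 kcal/mol of the barrier at B3LYP-D3(BJ)/def2-SVP; on a next step of the class allow for as much. For this step the sum did not come within the allowance: 55.4 kcal/mol, 2.7 kcal/mol from its barrier at B3LYP-D3(BJ)/def2-SVP; with nothing added the two barriers lie 8.1 kcal/mol apart; this step is one of the 121 steps counted.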